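`CO[C@@H:1]1[CH:6]=[C:9](c2ccncc2)[C:4]1=O`

The reactant contains a four-membered carbon ring with a ketone in it. C1 is the saturated ring carbon, and it bears the methoxy group and one hydrogen. C4 is the carbonyl carbon bonded to C1. C6 is the ring carbon on the other side of C1 and carries one hydrogen. C9 is joined to C4, is doubly bonded to C6 and bears the pyridyl ring. The step as drawn is `CO[C@@H:1]1[CH:6]=[C:9](c2ccncc2)[C:4]1=O>>CO/[CH:1]=[CH:6]/[C:9](c1ccncc1)=[C:4]=O`. As drawn, from left to right, this step is an electrocyclic ring opening of a cyclobutenone to a vinylketene. Reading the two sides, C4-C1 breaks, C6-C1 rises to a double bond, C9-C6 drops to a single bond and C4-C9 rises to a double bond, and C4 ends as the central carbon of the ketene.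

The forecaster reasoned that the methoxy group on C1 would rotate outward, and that its lone pairs would interact favourably with the antibonding orbital of the breaking bond. That effect should lower the barrier noticeably against a cyclobutenone without substituents. The pyridyl ring on C9 was thought to stabilise the delocalised transition structure and to nudge the barrier down a little further. The forecaster judged that the parent opening would be somewhat uphill. It reasoned that conjugation from the methoxy group through the diene to the ketene would offset this, and that the balance would be roughly thermoneutral, slightly on the downhill side.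

What follows is electronic energy at ωB97M-V/def2-TZVP on geometries from B3LYP-D3(BJ)/def2-SVP in the gas phase wherever nothing else is named, with each barrier counted from the reactant at its lowest located minimum. The calculation finds a barrier of 25.0 kcal/mol in electronic energy above the reactant at its lowest located minimum at ωB97M-V/def2-TZVP//B3LYP-D3(BJ)/def2-SVP in the gas phase. The blind forecast of 25.5 kcal/mol for the barrier in electronic energy above the reactant at its lowest located minimum at ωB97M-V/def2-TZVP//B3LYP-D3(BJ)/def2-SVP in the gas phase lies 0.5 kcal/mol over the calculated value and counts as a hit.

The first correction leaves a barrier of 23.4 kcal/mol in electronic energy with zero-point energy above the reactant at its lowest located minimum at ωB97M-V/def2-TZVP//B3LYP-D3(BJ)/def2-SVP in the gas phase. Going from electronic energy to electronic energy with zero-point energy at B3LYP-D3(BJ)/def2-SVP in the gas phase lowers the barrier, counted from the reactant at its lowest located minimum, by 1.6 kcal/mol. For enthalpy the climb comes to a barrier of 23.5 kcal/mol in enthalpy above the reactant at its lowest located minimum at ωB97M-V/def2-TZVP//B3LYP-D3(BJ)/def2-SVP in the gas phase. Going from electronic energy to enthalpy at B3LYP-D3(BJ)/def2-SVP in the gas phase lowers the barrier, counted from the reactant at its lowest located minimum, by 1.5 kcal/mol. Free energy comes with a barrier of 23.3 kcal/mol in free energy (harmonic, 1 atm) above the reactant at its lowest located minimum at ωB97M-V/def2-TZVP//B3LYP-D3(BJ)/def2-SVP in the gas phase. Going from electronic energy to free energy (harmonic, 1 atm) at B3LYP-D3(BJ)/def2-SVP in the gas phase lowers the barrier, counted from the reactant at its lowest located minimum, by 1.7 kcal/mol. Treating the low modes apart yields a barrier of 23.3 kcal/mol in free energy (low modes after Grimme, 1 atm) above the reactant at its lowest located minimum at ωB97M-V/def2-TZVP//B3LYP-D3(BJ)/def2-SVP in the gas phase. Going from electronic energy to free energy (low modes after Grimme, 1 atm) at B3LYP-D3(BJ)/def2-SVP in the gas phase lowers the barrier, counted from the reactant at its lowest located minimum, by 1.8 kcal/mol. The standard state of a dissolved species fixes the reference concentration at which its free energy is counted. The harmonic treatment on that reference yields a barrier of 23.3 kcal/mol in free energy (harmonic, 1 M) above the reactant at its lowest located minimum at ωB97M-V/def2-TZVP//B3LYP-D3(BJ)/def2-SVP in the gas phase. The low-mode treatment on the same reference reaches a barrier of 23.3 kcal/mol in free energy (low modes after Grimme, 1 M) above the reactant at its lowest located minimum at ωB97M-V/def2-TZVP//B3LYP-D3(BJ)/def2-SVP in the gas phase.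

The same geometries also serve for other levels. With the saddle point and the minima on both sides kept as optimised at B3LYP-D3(BJ)/def2-SVP, the barrier in electronic energy above the reactant at its lowest located minimum in the gas phase comes to 20.9 kcal/mol at B3LYP-D3(BJ)/def2-SVP, 21.3 kcal/mol at B3LYP-D3(BJ)/6-31G(d), 25.0 kcal/mol at ωB97X-D/6-311+G(d,p), 24.4 kcal/mol at ωB97X-D/def2-TZVP and 25.0 kcal/mol at ωB97M-V/def2-TZVP. Set against the geometry's own level, in electronic energy in the gas phase, the change from B3LYP-D3(BJ)/def2-SVP to B3LYP-D3(BJ)/6-31G(d)//B3LYP-D3(BJ)/def2-SVP moves the barrier, counted from the reactant at its lowest located minimum, by 0.4 kcal/mol, which counts as about the same. Next, in electronic energy in the gas phase, the change from B3LYP-D3(BJ)/def2-SVP to ωB97X-D/6-311+G(d,p)//B3LYP-D3(BJ)/def2-SVP raises the barrier, counted from the reactant at its lowest located minimum, by 4.1 kcal/mol. Likewise, in electronic energy in the gas phase, the change from B3LYP-D3(BJ)/def2-SVP to ωB97X-D/def2-TZVP//B3LYP-D3(BJ)/def2-SVP raises the barrier, counted from the reactant at its lowest located minimum, by 3.5 kcal/mol.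

The opening leads to `CO/C=C/C(=C=O)c1ccncc1`. The step has a reaction energy in electronic energy between the minima at the two ends of the path at ωB97M-V/def2-TZVP//B3LYP-D3(BJ)/def2-SVP in the gas phase that comes to -3.8 kcal/mol. It also has a reaction energy in electronic energy between the minima at the two ends of the path at B3LYP-D3(BJ)/def2-SVP in the gas phase that comes to -6.0 kcal/mol. The two molecules show a reaction energy in electronic energy between the separate, relaxed molecules of the two sides at ωB97M-V/def2-TZVP//B3LYP-D3(BJ)/def2-SVP in the gas phase that comes to -3.3 kcal/mol. The blind forecast of -1.0 kcal/mol for the reaction energy in electronic energy between the separate, relaxed molecules of the two sides at ωB97M-V/def2-TZVP//B3LYP-D3(BJ)/def2-SVP in the gas phase lies 2.3 kcal/mol over the calculated value.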